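Start with what sits on the reacting atoms in `C=[CH:1][C:5](=[O:8])[C:2](O)=[C:4](N)N`. C1 is the inner carbon of a vinyl group, and it is bonded to the ketone carbon C5, which carries the oxygen O8. On its other side C5 is bonded to C2, which bears a hydroxyl group. C2 is drawn with a double bond to C4, and C4 carries two amino groups. The four carbons run in a chain: C1, C5, C2, C4.

In the product, `C=[CH:1][C:4](N)(N)[C:2](O)=[C:5]=[O:8]`, the vinyl group has changed its seat. C5-C1 breaks and C4-C1 forms. C4 now holds the vinyl group and both amino groups and is a saturated carbon, so C2-C4 drops to a single bond. C5 keeps its double bond to O8, and C2-C5 rises to a double bond, which leaves C5 as the middle atom of a ketene unit. The vinyl carbon travels from one end of a three-carbon unit to the other, and the reacting atoms C1, C5, C2 and C4 form a ring of four at the transition state.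

That leaves several things open. How high is the barrier for such a shift? Where along the path does the transition state lie? Is the old bond to C1 given up while the new one is made, or does the path have separate stages?

A few conventions for the walk along the path: the level is B3LYP-D3(BJ)/def2-SVP in the gas phase and the energies are given in electronic energy, unless something else is named; a barrier is counted from the minimum at the reactant end of the path. In addition, the bond orders are of Wiberg's kind, in the IAO basis and the charges are IAO charges.

The thing to watch is C1 and its two partners, the one it leaves and the one it moves to. In the calculation, 24% into the stretch of the path in which the bonds change, the electronic energy at B3LYP-D3(BJ)/def2-SVP in the gas phase stands at 56.4 kcal/mol above the minimum at the reactant end of the path; C4-C1 is 2.32 Å long (bond order 0.08), C5-C1 is 1.63 Å long (0.84).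

The next thing to look for is the top of the path. The calculation finds that the transition state lies at 56% of the stretch of the path in which the bonds change, and judged by how far the bond changes have come, the transition state is central. At that place, 56% into the stretch of the path in which the bonds change, the electronic energy at B3LYP-D3(BJ)/def2-SVP in the gas phase stands at 71.6 kcal/mol above the minimum at the reactant end of the path; C4-C1 is 1.97 Å long (bond order 0.47), C5-C1 is 1.91 Å long (0.45).

How do the two bonds to C1 share the stretch? According to the calculation, C5-C1 reaches half of its change at 52% of the stretch of the path in which the bonds change, and C4-C1 reaches half of its change at 58% of that stretch. As for the course of the whole event, along the path the bonds change in one stage.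

Beyond the top, look again at the same two distances from C1, now on the product side. There, 75% into the stretch of the path in which the bonds change, the electronic energy at B3LYP-D3(BJ)/def2-SVP in the gas phase stands at 64.1 kcal/mol above the minimum at the reactant end of the path; C4-C1 is 1.77 Å long (bond order 0.75), C5-C1 is 2.09 Å long (0.20).

What remains is the height of the climb itself. The calculation gives a 71.6 kcal/mol barrier in electronic energy above the minimum at the reactant end of the path at B3LYP-D3(BJ)/def2-SVP in the gas phase. With the energy taken again on the same geometries, the calculation gives a 72.1 kcal/mol barrier in electronic energy above the minimum at the reactant end of the path at ωB97M-V/def2-TZVP//B3LYP-D3(BJ)/def2-SVP in the gas phase.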